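Start at the reactant end of the path and read the drawing like any scheme on a whiteboard: `COc1cccc([C:9]#[N+:8][CH-:4][C:5](C#N)=[CH2:6])c1>>COc1cccc([C:9]2=[N:8][CH:4]=[C:5](C#N)[CH2:6]2)c1`. As drawn, from left to right, this step is a 1,5-electrocyclisation of a C-vinyl nitrile ylide.

On the left there is an open chain with no ring apart from the aryl group. C9 carries that aryl ring, which has a methoxy group meta to C9. C9 is joined by a triple bond to N8, and N8 bears the plus charge. N8 is bonded to C4, a carbon with one hydrogen and the minus charge. C4 is bonded to C5, which holds the cyano group and a double bond to the methylene end, C6. At this end of the path, C9 and C6 have no bond between them.

The product as drawn holds a five-membered ring and carries no formal charges. That ring runs through C9, N8, C4, C5 and C6. The aryl ring stays on C9, the cyano group stays on C5, and no hydrogen moves. C9-C6 is the one new bond. C5-C6 drops to a single bond, and C4-C5 rises to a double bond. C9-N8 is drawn triple on the left and double on the right.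

A chemist planning this ring wants two things that the drawing leaves open: the cost of making C9-C6, and where on the path that cost is paid. For the energies, what follows is electronic energy at B3LYP-D3(BJ)/def2-SVP in the gas phase, with each barrier counted from the minimum at the reactant end of the path, wherever nothing else is named. For the bonds, bond orders are Wiberg bond orders in the IAO basis. The path has a single stage.

Where does the transition state lie? The transition state is reached at 29% of the stretch of the path in which the bonds change. The bond to watch at this point is C9-C6. Once 29% of the stretch of the path in which the bonds change lies behind, the electronic energy at B3LYP-D3(BJ)/def2-SVP in the gas phase has come to 10.7 kcal/mol above the minimum at the reactant end of the path; C9-C6 measures 2.46 Å (bond order 0.33).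

How high is the barrier to closing the ring? The calculation puts the step at a 10.7 kcal/mol barrier in electronic energy above the minimum at the reactant end of the path at B3LYP-D3(BJ)/def2-SVP in the gas phase, beside an 8.6 kcal/mol barrier in electronic energy above the minimum at the reactant end of the path at ωB97M-V/def2-TZVP//B3LYP-D3(BJ)/def2-SVP in the gas phase.

How far has the bond change come at the transition state? Judged by how far the bond change has come at the transition state, 24% (under 40% early, over 60% late), the transition state is early; the per cent of the stretch says where it lies on the way, which is another measure.

At what point of the stretch does C9-C6 pass the middle of its change? C9-C6 reaches half of its change at 49% of the stretch of the path in which the bonds change.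

Further on, C9-C6 is the bond to look at again. Once 98% of the stretch of the path in which the bonds change lies behind, the electronic energy at B3LYP-D3(BJ)/def2-SVP in the gas phase has come to 29.0 kcal/mol below the minimum at the reactant end of the path; C9-C6 measures 1.66 Å (bond order 0.96). The point at 98% of that stretch is not the path's end: its energy stands 17.6 kcal/mol above the minimum at the product end of the path. The step has a reaction energy of -46.6 kcal/mol in electronic energy between the minima at the two ends of the path at B3LYP-D3(BJ)/def2-SVP in the gas phase. With the geometries unchanged, a better level, ωB97M-V/def2-TZVP, gives this step a reaction energy of -53.6 kcal/mol.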